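`[Pd:5](<-[P:3](c1ccccc1)(c1ccccc1)c1ccccc1)([Br:4])[C@H:2]([CH2:1]c1ccc2[nH]cc(S(C3CCNCC3)(=O)=O)c2c1)C(OC)=O`

The bonds in question both belong to H1, in this step: `[Pd:5](<-[P:3](c1ccccc1)(c1ccccc1)c1ccccc1)([Br:4])[C@H:2]([CH2:1]c1ccc2[nH]cc(S(C3CCNCC3)(=O)=O)c2c1)C(OC)=O>>[PdH:5]<-1(<-[CH:2](C(=O)OC)=[CH:1]1c1cc2c([nH]cc2S(C2CCNCC2)(=O)=O)cc1)([Br:4])<-[P:3](c1ccccc1)(c1ccccc1)c1ccccc1` As drawn, Pd5-H1 forms, and C1-H1 breaks; C1 joins Pd5 as part of the bound alkene. The step is the loss of a beta hydrogen from a palladium alkyl to the metal. An ester group sits on C2, and C1 carries an indole through its benzene ring, with a sulfonyl group on the pyrrole ring leading to a piperidine ring. Energies and geometries were taken from a neural network potential named OrbMol v2. The ligands of Pd5 at the start include triphenylphosphine and bromide. At the start H1 and C1 are held by Pd5 in an agostic contact, which the drawing omits. At the start C2 stands across Pd5 from P3, at the end the former H1 from Br4; forms with the ligands rearranged were not computed. The bound alkene ends with its two groups on opposite sides of the double bond.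

The blind forecast had the drawing, the kind of step and a note on the starting form, and no number. It reasoned that the agostic start left little to reorganise, with the ring of Pd5, C2, C1 and H1 already preformed and H1 needing only to slide from carbon to metal while C1-C2 gained double-bond character. It placed C2 opposite the phosphine, two strong donors sharing one axis, which weakened the Pd5-C2 bond, raised the start and pointed to a low barrier, and it saw H1 arriving comfortably opposite bromide, a weak partner. The aryl group on C1 was taken to stabilise the partial positive charge building there as the hydrogen left with its electrons, whereas the ester on C2 pulled the other way, strengthening the metal-carbon bond and making the emerging alkene a poorer donor though a decent acceptor. The neutral metal was judged moderately electrophilic, and the agostic stabilisation real but modest. The indole sulfonyl and piperidine portion seemed too remote to matter, beyond slightly reducing the electron richness of the aryl group. The forecaster therefore looked for a small barrier and a saddle point fairly late in metal-hydrogen terms, with the hydrogen well transferred.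

OrbMol v2 was fitted to ωB97M-V/def2-TZVPD, and a small network taught at this level on similar steps corrected the electronic energies. The energies come first. Counting starts at the starting minimum, with gas-phase electronic energy. The computation returns a barrier of 3.4 kcal/mol. The path was followed from one initial conformer. The guess for the barrier, 4.5 kcal/mol, was 1.1 kcal/mol too high. End minus start is 0.7 kcal/mol, too little to call one the lower. In one direction, forward or back, the barrier lies near the method's error. Zero-point energy is missing from the electronic energies, and a hydrogen moves in this step.

The geometry begins with H1 itself. C1-H1 is 1.21 Å at the start and 1.69 Å at the saddle. For C1-H1 at the transition state the guess stood at 1.50 Å, 0.19 Å too short. Pd5-H1 runs from 1.56 Å at the saddle point to 1.53 Å at the end. For Pd5-H1 at the saddle point the guess came to 1.60 Å, 0.04 Å too long. The carbons follow. Pd5-C1 is 2.29 Å at the start and 2.26 Å at the saddle. At the start Pd5-C2 is 2.04 Å, at the transition state 2.15 Å, at the end 2.28 Å. C2-C1 is 1.48 Å at the start, 1.41 Å in the transition structure and 1.36 Å at the end. The remaining ligands take part as well. At the transition state Pd5-Br4 is 2.49 Å; it is 2.43 Å at the start and 2.54 Å at the end. At the transition state Pd5-P3 measures 2.30 Å; it is 2.35 Å at the start and 2.25 Å at the end. At the saddle point the angle P3-Pd5-H1 is 86°, at the end 76°. The other steps of the cycle were not computed.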